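A forecaster working blind on this step had the structures, the bonds that change, the level, the medium and the question put to it; it had no number of the calculation. The step as drawn is `CC[N+:4](=[CH2:5])[O-:7].C[C:3](C(F)(F)F)=[CH2:9]>>CC[N:4]1[CH2:5][CH2:9][C@@:3](C)(C(F)(F)F)[O:7]1`. As drawn, from left to right, this step is a 1,3-dipolar cycloaddition of a nitrone to an alkene. Partner A is `[CH2:5]=[N+:4]([O-:7])CC`, which bears N4, C5 and O7, and partner B is `[CH2:9]=[C:3](C)C(F)(F)F`, which bears C3 and C9.

The drawing can be read in plain terms. In partner A, N4 carries an ethyl group, a double bond to C5 and a single bond to O7, with the formal positive charge on N4 and the formal negative charge on O7. In partner B, C3 carries a methyl group and a trifluoromethyl group and is double-bonded to C9, a methylene end. Two bonds form, C5-C9 and O7-C3. C5-N4 drops to a single bond, and C9-C3 drops to a single bond. The product has a five-membered ring of N4, C5, C9, C3 and O7, in which C3 is a quaternary carbon and N4 keeps its ethyl group.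

The forecaster reasoned that the trifluoromethyl group would lower the orbital energies of the alkene and make C9 electrophilic. It expected the C5-C9 contact to be well developed at the transition state. The forecaster reasoned that O7-C3 would be retarded because the oxygen should be the weaker nucleophile of the dipole (a mistake, since in a nitrone the oxygen is the more nucleophilic end) and C3 should be shielded. It thought that the methyl group on C3 should add to this by donating electron density. On the forecaster's reasoning one would therefore expect two markedly unequal forming bonds, with O7-C3 clearly the longer. The forecaster judged the transition state central: it expected a substantial bond at C5-C9 and a ring still far from closed. As for the height of the barrier, the forecaster reasoned that the electron-poor alkene should help and that the substitution at C3 should hurt.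

The geometry of the saddle point comes next, and the calculation has C5-C9 at 2.16 Å at the transition state. The forecast of 2.15 Å for C5-C9 came out 0.01 Å too short, which counts as a hit. At the oxygen end of the forming ring stands O7-C3 at 2.17 Å; the forecast of 2.45 Å for O7-C3 came out 0.28 Å too long. For scale, the ring closes with C5-C9 at 1.54 Å at the product end of the path and O7-C3 at 1.44 Å.

How far the bonds have travelled calls for a measure, and the charges are IAO charges and the bond orders are of Wiberg's kind, in the IAO basis, at B3LYP-D3(BJ)/def2-SVP. The saddle point carries C5-C9 with a bond order of 0.40 at the transition state and O7-C3 with a bond order of 0.29. Within the partners, the same structure has C5-N4 with a bond order of 1.37, C9-C3 with a bond order of 1.51 and N4-O7 with a bond order of 1.24. Expressed as progress, C5-C9 stands at 40% of its change in bond order, and O7-C3 stands at 30% of its change in bond order. The two forming bonds have made 35% of their change in bond order on average. On the look of the saddle point, the blind forecast that the transition state would be central does not hold: this is an early transition state. As for the course of the step, along the path the bonds change in one stage. Across the two partners, partner A has given up 0.04 e of charge at the transition state, and partner B has taken up 0.04 e of charge at the transition state.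

The energies remain, and what follows is free energy (harmonic, 1 atm) at ωB97M-V/def2-TZVP on geometries from B3LYP-D3(BJ)/def2-SVP in the gas phase wherever nothing else is named, with each barrier counted from the complex of the two partners. Reaching the transition-state geometry has a price for each partner, and the electronic distortion energy of partner B at B3LYP-D3(BJ)/def2-SVP in the gas phase, 9.7 kcal/mol, is smaller than that of partner A, 14.4 kcal/mol. Against that price stands an electronic interaction energy of -19.7 kcal/mol between the two distorted partners at the transition state at B3LYP-D3(BJ)/def2-SVP in the gas phase. Between the two ends of the path, the step has a reaction energy in free energy (harmonic, 1 atm) between the minima at the two ends of the path at ωB97M-V/def2-TZVP//B3LYP-D3(BJ)/def2-SVP in the gas phase that comes to -25.3 kcal/mol. The height of the saddle point itself was taken with several functionals. Keeping the structures of the saddle point and of the minima on both sides as B3LYP-D3(BJ)/def2-SVP gave them, the barrier in free energy (harmonic, 1 atm) above the complex of the two partners in the gas phase is 13.6 kcal/mol at B3LYP-D3(BJ)/def2-SVP, 15.6 kcal/mol at B3LYP/6-31G(d), 11.8 kcal/mol at PBE0-D3(BJ)/def2-SVP, 15.3 kcal/mol at ωB97X-D/def2-SVP and 17.3 kcal/mol at ωB97M-V/def2-TZVP. The blind forecast of 23.5 kcal/mol for the barrier in free energy (harmonic, 1 atm) above the complex of the two partners at ωB97M-V/def2-TZVP//B3LYP-D3(BJ)/def2-SVP in the gas phase came out 6.2 kcal/mol too high.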